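`[H]/N=[CH:4]\[C:2](C)=[O+:8]/[CH2-:5]`

Student: How high is the barrier when H4 moves from C4 to C5 in `[H]/N=[CH:4]\[C:2](C)=[O+:8]/[CH2-:5]`, and what does the transition state look like?

Let me start where a forecaster started who saw only the drawn structures and no number. The forecaster noticed the separated formal charges: a positive oxygen, O8, and next to it a negative methylene carbon, C5. Here is the labelled reaction, so that you can follow the atoms: `[H]/N=[CH:4]\[C:2](C)=[O+:8]/[CH2-:5]>>C[C:2]([O:8][CH3:5])=[C:4]=N`. In the reactant H4 sits on C4, the imine carbon, and C4 is bonded to C2, which carries the methyl group and O8. In the product the former H4 sits on C5, which has become the carbon of a methoxy group. C5-H4 forms and C4-H4 breaks. The product, `COC(C)=C=N`, is drawn with no formal charges at all.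

From this the forecaster reasoned toward a barrier. It thought that the negative carbon C5 should be a strong base, and that it would pull eagerly at the hydrogen. The forecaster judged that H4 should be given up more readily than a hydrogen on an ordinary alkyl carbon, since its carbon stands next to the cationic centre. Both effects were expected to keep the barrier low. Against that, the forecaster argued that the short chain between C4 and C5 would force the hydrogen to travel through a bent arrangement, and that this should keep the barrier from vanishing. The forecaster also expected the step to release much energy, since the charge separation would be relieved. On that ground it reasoned that the transition state should still look like the reactant, that C4-H4 would be stretched only somewhat, and that C5-H4 would still be long.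

Now to the calculation, and let us begin with geometry. At the start, the bond that has to give way shows a C4-H4 distance of 1.10 Å at the reactant end of the path. At the saddle point the optimised structure has a C4-H4 distance of 1.27 Å at the transition state. On this breaking bond, the forecast of 1.28 Å for C4-H4 came out 0.01 Å too long, which counts as a hit. The other side of the transfer is the contact between the hydrogen and the methylene carbon, for which the calculation finds a C5-H4 distance of 1.60 Å. The forecast of 1.42 Å for C5-H4 came out 0.18 Å too short. For reference, the finished bond in the methoxy group has a C5-H4 distance of 1.11 Å at the product end of the path.

Lengths tell you where the hydrogen is; bond orders tell you how much bonding has been handed over. A word on definitions: the bond orders are of Wiberg's kind, in the IAO basis and the charges are IAO charges, at B3LYP-D3(BJ)/def2-SVP. Counted that way, C4-H4 has made 38% of its change in bond order at the transition state, and C5-H4 has made 35% of its change in bond order. Setting the two against each other, C4-H4 and C5-H4 are about equally far along at the transition state. As an average, the two forming and breaking bonds have made 36% of their change in bond order on average at the transition state. That brings us to the question of where on the path the saddle point lies: the blind forecast that the transition state would be early holds: this is an early transition state.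

The skeleton responds as well. Between the imine carbon and its neighbour the computed structure has C2-C4 with a bond order of 1.40 at the transition state, and on the oxygen side it has C5-O8 with a bond order of 1.13. As to the course of the whole path, the path has a single stage.

What remains is your first question, the energy. The convention comes before the numbers: what follows is electronic energy at ωB97M-V/def2-TZVP on geometries from B3LYP-D3(BJ)/def2-SVP in the gas phase wherever nothing else is named, with each barrier counted from the minimum at the reactant end of the path. Between the two end points the calculation gives a reaction energy of -38.8 kcal/mol in electronic energy between the minima at the two ends of the path at ωB97M-V/def2-TZVP//B3LYP-D3(BJ)/def2-SVP in the gas phase. The climb to the saddle point comes out as a barrier of 9.4 kcal/mol in electronic energy above the minimum at the reactant end of the path at ωB97M-V/def2-TZVP//B3LYP-D3(BJ)/def2-SVP in the gas phase. Set beside that number, the blind forecast of 13.0 kcal/mol for the barrier in electronic energy above the minimum at the reactant end of the path at ωB97M-V/def2-TZVP//B3LYP-D3(BJ)/def2-SVP in the gas phase came out 3.6 kcal/mol too high.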